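`C/[CH:7]=[CH:5]/[CH:2]=[CH2:1].CO/[CH:8]=[CH:9]/C#N`

One thing differs between our two reactions, and it is the group on C7 of the diene: a methyl group in `C=C/C=C/C`, a fluoro group in `C=C/C=C/F`. The partner stays `CO/[CH:8]=[CH:9]/C#N` in both, with its methoxy group on C8 and its cyano group on C9. Let us write the methyl member out on the board: `C/[CH:7]=[CH:5]/[CH:2]=[CH2:1].CO/[CH:8]=[CH:9]/C#N>>CO[C@@H:8]1[C@@H:7](C)[CH:5]=[CH:2][CH2:1][C@H:9]1C#N`. Two bonds form, C1-C9 and C7-C8, and a ring of six atoms closes. C2-C5 rises to a double bond, while C1-C2, C5-C7 and C9-C8 each drop to a single bond.

Now we trace where the change sits. C7 is one end of the diene, and it gains a new bond to C8. The varied group stands directly on a reacting atom, and in the product it sits on the ring carbon next to the one holding the methoxy group. We have three things to ask. How high is the barrier in each member? Does C7-C8 come along differently from C1-C9 once the group on C7 is changed? And what charge does C7 carry at the transition state in each case?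

Let us settle our terms for the energies: energies are given in electronic energy at ωB97M-V/def2-TZVP//B3LYP-D3(BJ)/def2-SVP in the gas phase, unless something else is named, and a barrier is counted from the separated molecules. Taking up the barrier question, from the methyl member to the fluoro member the barrier in electronic energy above the separated molecules at ωB97M-V/def2-TZVP//B3LYP-D3(BJ)/def2-SVP in the gas phase goes down by 2.3 kcal/mol, from 27.0 kcal/mol to 24.7 kcal/mol.

Next we draw each transition state on the board, the reacting atoms forming a ring of six atoms, endo in both members. For the bonds and charges we use one convention: bond orders are Wiberg bond orders in the IAO basis and charges are IAO charges, at B3LYP-D3(BJ)/def2-SVP. Where on the path do these structures stand? In the calculation, the transition state is early in both members.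

The changed group stands on C7. The bond to take up now is C7-C8, with C1-C9 at the other end of the diene as its companion. How do the two compare inside each member? We find that C7-C8 and C1-C9 are about equally far along at the transition state of the methyl member, and that C1-C9 and C7-C8 are about equally far along at the transition state of the fluoro member. Placing the members beside each other, the two members are about the same in the share of its change in bond order that C1-C9 has made, the share of its change in bond order that C7-C8 has made, the charge on C1 and the charge on C8, all at the transition state.

We turn to the charges on C7 and C9. On C7, the carbon that carries the varied group, the charge on C7 at the transition state of the methyl member, -0.11 e, is more negative than that at the transition state of the fluoro member, 0.13 e. At C9, the carbon with the cyano group, the charge on C9 at the transition state of the fluoro member, -0.21 e, is more positive than that at the transition state of the methyl member, -0.24 e.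

Where does the step end? The methyl member comes to a reaction energy of -40.1 kcal/mol in electronic energy between the separate, relaxed molecules of the two sides at ωB97M-V/def2-TZVP//B3LYP-D3(BJ)/def2-SVP in the gas phase for the methyl member. The fluoro member comes to a reaction energy of -41.1 kcal/mol in electronic energy between the separate, relaxed molecules of the two sides at ωB97M-V/def2-TZVP//B3LYP-D3(BJ)/def2-SVP in the gas phase for the fluoro member.

For the geometry calculation itself, the barrier in electronic energy above the separated molecules at B3LYP-D3(BJ)/def2-SVP in the gas phase for the fluoro member, 18.5 kcal/mol, is lower than that for the methyl member, 21.0 kcal/mol.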